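Notes to self on the formyl shift with ring closure, `C/[C:8](=[CH:3]\O)[CH:6](C)[CH:1]=O>>C[C:8]1([CH:1]=O)[CH:3](O)[CH:6]1C`. What the forecaster could see: the two drawn structures, the list of changing bonds, the level and the medium. What it could not see: any geometry, any energy, any bond order from the calculation.

The structures themselves are quick to read. In the reactant `C/[C:8](=[CH:3]\O)[CH:6](C)[CH:1]=O`, C8 and C3 share the double bond, C3 bears the hydroxyl group and C8 a methyl group. C6 is bonded to C8 and carries a methyl group and the formyl carbon C1. In the product `C[C:8]1([CH:1]=O)[CH:3](O)[CH:6]1C`, C8, C3 and C6 make a three-membered ring, and the formyl group stands on C8. So between the two pictures C6-C3 forms, C8-C1 forms and C6-C1 breaks. The four reacting atoms make a ring of four at the saddle point.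

Now the forecast. The forecaster reasoned that the product should lie above the reactant, since a three-membered ring is made and the enol conjugation would be lost. It reasoned that bending the chain into a tight arrangement and shifting a bonded carbon over a double bond would be intrinsically costly, and it guessed the barrier on that ground. The forecaster argued that a step going up in energy should have a transition state looking like the product. The forecaster concluded that the transition state would be late. It expected the breaking bond from C6 to the formyl carbon to be stretched already, and it expected the forming bond from C8 to that carbon to be somewhat longer still.

Next, the geometry at the saddle point. The calculation gives C6-C3 at 1.94 Å and C8-C1 at 1.63 Å and C6-C1 at 1.57 Å at the transition state. On the two bonds to the formyl carbon: C6-C1 at the transition state, 1.57 Å, is shorter than C8-C1, 1.63 Å.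

For bond orders I need the convention: the charges are IAO charges and the bond orders are of Wiberg's kind, in the IAO basis, at B3LYP-D3(BJ)/def2-SVP on the data set's geometries. On how much each bond has changed: C8-C1 has made 72% of its change in bond order at the transition state, and C6-C1 has made 16% of its change in bond order. The ring-closing bond comes next: C6-C3 has made 49% of its change in bond order. As an overall figure, on average the three forming and breaking bonds stand at 46% of their change in bond order. The calculation also gives a C8-C3 bond order of 1.27, and a synchronicity of 0.68 at the transition state.

Then the energies, with their convention: the level is B3LYP-D3/TZVP in the gas phase and the energies are given in electronic energy, unless something else is named; a barrier is counted from the reactant as the data set optimised it on its own. Bond orders and charges are ours, at B3LYP-D3(BJ)/def2-SVP on the geometries of the RGD1 data set; the energies are that set's own, at B3LYP-D3/TZVP; the set assigned the saddle point to this reaction with a trained classifier, and it reports no path followed from it at a DFT level. For the forward direction the calculation gives a 73.8 kcal/mol barrier in electronic energy at B3LYP-D3/TZVP in the gas phase (above the reactant as the data set optimised it on its own). Between the two sides it gives a reaction energy of 8.7 kcal/mol in electronic energy at B3LYP-D3/TZVP in the gas phase (between the molecules of the two sides, each as the data set optimised it on its own). For the way back it gives a reverse barrier in electronic energy at B3LYP-D3/TZVP in the gas phase (above the product as the data set optimised it on its own) that comes to 65.1 kcal/mol.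

Item by item, then. On the barrier: the blind forecast of 48.0 kcal/mol for the barrier in electronic energy at B3LYP-D3/TZVP in the gas phase (above the reactant as the data set optimised it on its own) lies 25.8 kcal/mol under the calculated value. On the forming bond to the formyl carbon: the blind forecast of 2.15 Å for C8-C1 at the transition state is 0.52 Å longer than the calculated value. On the breaking bond: the forecast of 2.05 Å for C6-C1 is 0.48 Å longer than the calculated value. On the position of the transition state: the blind forecast that the transition state would be late does not hold: this is a central transition state.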